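`c1ccc([C:4]#[N+:5][N-:2][C:6](c2ccncc2)=[O:1])cc1`

Read from the drawing, a phenyl group sits on C4 and a pyridine ring, joined through the carbon opposite its nitrogen, sits on C6 in `c1ccc([C:4]#[N+:5][N-:2][C:6](c2ccncc2)=[O:1])cc1>>c1ccc(-[c:4]2[o:1][c:6](-c3ccncc3)[n:2][n:5]2)cc1`. The step drawn here, read from left to right, is a ring closure of an N-acyl nitrile imine to a 1,3,4-oxadiazole. The reactant `[O:1]=[C:6]([N-:2][N+:5]#[C:4]c1ccccc1)c1ccncc1` is a neutral molecule that carries two formal charges: plus on N5 and minus on N2. C4 is triply bonded to N5, and N5 is singly bonded to N2. N2 is singly bonded to C6, and C6 is doubly bonded to O1. The atoms C4, N5, N2, C6 and O1 thus make an open chain of five, with C4 at one end and O1 at the other. Each of the two carbons of this chain holds one substituent: C4 bears the phenyl group and C6 bears the pyridine ring, and both of these attachments stay in place through the step. N2, N5 and O1 carry no substituent, and no atom of the chain bears a hydrogen. The new bond is C4-O1, which joins the two ends of the chain. C6-O1 drops to a single bond, N2-C6 rises to a double bond, and C4-N5 drops to a double bond. No atom leaves and none is added. The product `c1ccc(-[c:4]2[n:5][n:2][c:6](-c3ccncc3)[o:1]2)cc1` has a new five-membered ring of two carbons, two nitrogens and one oxygen, with O1 bonded to both carbons, and it carries no formal charges. Gas phase, electronic energies, barriers from the reactant at its lowest located minimum; the geometries come from B3LYP-D3(BJ)/def2-SVP. This step's barrier reads 7.9 kcal/mol at B3LYP/def2-SVP and 6.7 kcal/mol at B3LYP-D3(BJ)/def2-SVP, a move by -1.2 kcal/mol. Over 44 steps of the class, computed alike, that change has a median of -1.2 kcal/mol; its middle eight tenths run from -1.3 kcal/mol to -0.9 kcal/mol: this step lies inside that span. What to allow for on a next step of this class computed alike: 0.3 kcal/mol around the barrier at B3LYP/def2-SVP with the class's median added, as in eight of ten or more of these steps. On this step itself 7.9 kcal/mol with the median added gives 6.7 kcal/mol, 0.0 kcal/mol from the 6.7 kcal/mol at B3LYP-D3(BJ)/def2-SVP: within that allowance.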